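`C/[N:1]=[C:3](\C1CC1)[CH-:6][N+:2]#[C:9]c1ccoc1`

One group changes, and only one: the ring on C9. In one member it is 3-furyl, in the other 3-chlorophenyl. I write the 3-furyl reaction down: `C/[N:1]=[C:3](\C1CC1)[CH-:6][N+:2]#[C:9]c1ccoc1>>C[n:1]1[c:3](C2CC2)[cH:6][n:2][c:9]1-c1ccoc1`. The 3-chlorophenyl reaction is drawn the same way: `C/[N:1]=[C:3](\C1CC1)[CH-:6][N+:2]#[C:9]c1cccc(Cl)c1>>C[n:1]1[c:3](C2CC2)[cH:6][n:2][c:9]1-c1cccc(Cl)c1`.

Now I read the atoms. N1 carries a methyl group and is double-bonded to C3. C3 carries the cyclopropyl ring and is joined to C6. C6 bears the formal negative charge. N2 bears the formal positive charge and is triple-bonded to C9. The one bond drawn as new is C9-N1. The product holds a five-membered ring with two nitrogens in it. So the change sits directly on an atom of the new bond, on C9 itself, and N1 is the atom that comes to it.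

Three questions stand open. What happens to the barrier when the ring on C9 is swapped? How long is C9-N1 at the saddle point in each member? What charge sits on each end of that bond?

Energies come in here. Unless something else is named, an energy here is an electronic energy at ωB97M-V/def2-TZVP on geometries from B3LYP-D3(BJ)/def2-SVP in the gas phase and a barrier is counted from the minimum at the reactant end of the path. I start with the barrier. In the calculation, from the 3-chlorophenyl member to the 3-furyl member the barrier in electronic energy above the minimum at the reactant end of the path at ωB97M-V/def2-TZVP//B3LYP-D3(BJ)/def2-SVP in the gas phase goes down by 1.1 kcal/mol, from 2.2 kcal/mol to 1.1 kcal/mol.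

Now I go to the two transition states. By bond order is meant the Wiberg bond order in the IAO basis, by charge the IAO charge, at B3LYP-D3(BJ)/def2-SVP. On position along the path, the transition state is early in both members. I take C9-N1 now, the bond with the changed group at one end. In the optimised structures, C9-N1 at the transition state of the 3-furyl member, 2.59 Å, is shorter than that bond at the transition state of the 3-chlorophenyl member, 2.68 Å.

I look next at the atom that bears the swapped ring, where the charge on C9 at the transition state of the 3-chlorophenyl member, 0.14 e, is more positive than that at the transition state of the 3-furyl member, 0.07 e. The other end of the bond is N1, where the charge on N1 at the transition state of the 3-chlorophenyl member, -0.35 e, and that at the transition state of the 3-furyl member, -0.33 e, are about the same.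

Where does each step end? Both drawn products hold the closed ring and differ at C9 alone. I compare the two: the reaction energy in electronic energy between the minima at the two ends of the path at ωB97M-V/def2-TZVP//B3LYP-D3(BJ)/def2-SVP in the gas phase for the 3-chlorophenyl member, -68.1 kcal/mol, is higher than that for the 3-furyl member, -69.5 kcal/mol.

One pair of numbers remains, from the geometry step. The calculation also holds a barrier of 1.5 kcal/mol in electronic energy above the minimum at the reactant end of the path at B3LYP-D3(BJ)/def2-SVP in the gas phase for the 3-chlorophenyl member. Beside it stands a barrier of 1.3 kcal/mol in electronic energy above the minimum at the reactant end of the path at B3LYP-D3(BJ)/def2-SVP in the gas phase for the 3-furyl member.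

Does the C9-N1 distance at the transition state go along with the barrier here?

In this pair the lower barrier in electronic energy above the minimum at the reactant end of the path at ωB97M-V/def2-TZVP//B3LYP-D3(BJ)/def2-SVP in the gas phase goes with the shorter C9-N1 distance at the transition state.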